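`C[C:2]#[N+:5][O-:4].O=C1CC[CH:6]=[C:9]1Br`

Two bonds have to be made in this case, C2-C9 and O4-C6, and none has to be broken outright. The partners are `C[C:2]#[N+:5][O-:4]`, a linear three-atom unit in which C2 carries a methyl group, N5 a formal positive charge and O4 a formal negative charge, and `O=C1CC[CH:6]=[C:9]1Br`, a five-membered cyclic ketone whose ring double bond joins C6, which bears a hydrogen, to C9, which bears the bromine and stands next to the carbonyl carbon. The product is `C[C:2]1=[N:5][O:4][C@@H:6]2CCC(=O)[C@:9]12Br`. In it C2, N5, O4, C6 and C9 make up a new five-membered ring fused to the carbocycle along C9-C6. The drawn structures show what goes with the two new bonds. C2-N5 drops to a double bond, and C9-C6 drops to a single bond. The reacting atoms form a ring of five atoms at the transition state.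

The drawing leaves several matters open. Does the ring close in one passage over a single saddle point, or is there a stop on the way? Where along the bond changes does the transition state lie? How far has each of the two new bonds come there? And how high is the climb?

Two conventions are needed to take these up. For every statement on how far a bond has changed, the bond orders are of Wiberg's kind, in the IAO basis. For the energetics, energies are given in electronic energy at B3LYP-D3(BJ)/def2-SVP in the gas phase, unless something else is named, and a barrier is counted from the complex of the two partners.

On the form of the path, the path has a single stage. The two ends of the three-atom unit meet two differently substituted carbons, one with hydrogen and one with bromine, and the place to inspect both contacts is the saddle point itself. The calculation finds that at 41% of the stretch of the path in which the bonds change the electronic energy at B3LYP-D3(BJ)/def2-SVP in the gas phase is 17.4 kcal/mol above the complex of the two partners, with C2-C9 at 2.21 Å (bond order 0.29), O4-C6 at 2.12 Å (0.31). As to the location of this point, judged by how far the bond changes have come, the transition state is early. For the two contacts compared with one another, O4-C6 and C2-C9 are about equally far along at the transition state. The midpoints of the two changes can also be located on the same scale: C2-C9 is half changed at 56% of the stretch of the path in which the bonds change, and O4-C6 is half changed at 55% of that stretch.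

The height of the saddle point is the next matter. The geometry's own method yields a 17.4 kcal/mol barrier in electronic energy above the complex of the two partners at B3LYP-D3(BJ)/def2-SVP in the gas phase. A single-point evaluation on the same geometry returns a 19.5 kcal/mol barrier in electronic energy above the complex of the two partners at ωB97M-V/def2-TZVP//B3LYP-D3(BJ)/def2-SVP in the gas phase.

What remains is the product end of the path. There the things to look at are the two ring-closing distances, their bond orders, and the energy relative to the complex. Close to the end of the bond changes, at 96% of the stretch of the path in which the bonds change the electronic energy at B3LYP-D3(BJ)/def2-SVP in the gas phase is 20.1 kcal/mol below the complex of the two partners, with C2-C9 at 1.59 Å (bond order 0.92), O4-C6 at 1.60 Å (0.83).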